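The forecaster pictured the step as a shift of the amidine carbon between the two neighbouring nitrogens, joined to a ring closure. The forecaster reasoned that this carbon would be a poor carrier of charge on its own. It should therefore be shared between the nitrogen that gives it up and the nitrogen that receives it, as a bridging group. The forecaster thought that the nitrogen being released would regain a lone pair, and that this pair would attack the electrophilic carbon of the heterocumulene. The two events were expected to help each other. The forecaster held that a three-membered ring of two nitrogens and a carbonyl carbon would be less stable than the open chain, and that the reaction should therefore cost energy. From this the forecaster inferred that the barrier would be that of a group shift which builds such a ring. For the geometry the forecaster expected both partial bonds to the bridging carbon to be stretched, with the forming one expected to be the longer of the two. The forecaster argued that the ring closure would look product-like while the bridge would look symmetric, and it reasoned that the mixture should make the transition state central.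

The structures themselves can be read plainly. The reactant is `[H]/N=[C:5](/N)[NH:8][N:9]=[C:7]=O` and the product is `[H]/N=[C:5](/N)[N:9]1[C:7](=O)[NH:8]1`. In the reactant C5 is bonded to N8, N8 is bonded to N9, and N9 carries C7 with its oxygen. In the product C5 is bonded to N9, and N8, N9 and C7 make up a ring of three atoms with the oxygen outside it. Between the two pictures N8-C7 forms, C5-N9 forms and N8-C5 breaks. The reacting atoms C5, N8, N9 and C7 form a ring of four atoms at the saddle point.

The geometry comes next. The calculation places the saddle point with lengths of 1.48 Å for N8-C7 and 2.09 Å for C5-N9 and 2.09 Å for N8-C5 at the transition state. For the two contacts of the amidine carbon, C5-N9 at the transition state, 2.09 Å, and N8-C5, 2.09 Å, are about the same. For the electronic picture, the charges are IAO charges and the bond orders are of Wiberg's kind, in the IAO basis, at B3LYP-D3(BJ)/def2-SVP on the data set's geometries. The calculation gives a bond order of 0.82 for N8-C7 at the transition state, a bond order of 0.24 for C5-N9 and a bond order of 0.23 for N8-C5. For the fourth bond of the set the calculation gives a bond order of 1.35 for N9-C7. On how far each bond has come, the calculation finds that N8-C7 has made 81% of its change in bond order, and N8-C5 has made 81% of its change in bond order. For the bond that receives the amidine carbon, C5-N9 has made 23% of its change in bond order. By the calculation, on average the three forming and breaking bonds stand at 62% of their change in bond order. The same analysis gives a synchronicity of 0.69 at the transition state. The charges found for the four reacting atoms are 0.43 e on C5 at the transition state, -0.42 e on N8 and -0.41 e on N9, beside 0.49 e on C7.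

The question of height remains. For the energies, barriers are counted from the reactant as the data set optimised it on its own; unless something else is named they are given in electronic energy, in the gas phase, at B3LYP-D3/TZVP. The energies are the RGD1 data set's own, at B3LYP-D3/TZVP; the set assigned the saddle point to this reaction with a trained classifier and reports no path followed from it at a DFT level; bond orders and charges are ours, at B3LYP-D3(BJ)/def2-SVP on the data set's geometries. The calculation gives a barrier of 77.6 kcal/mol in electronic energy at B3LYP-D3/TZVP in the gas phase (above the reactant as the data set optimised it on its own). Between the two sides it gives a reaction energy of 27.6 kcal/mol in electronic energy at B3LYP-D3/TZVP in the gas phase (between the molecules of the two sides, each as the data set optimised it on its own). For the back reaction it gives a reverse barrier of 50.0 kcal/mol in electronic energy at B3LYP-D3/TZVP in the gas phase (above the product as the data set optimised it on its own).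

The verdicts can now be taken item by item. On the height: the blind forecast of 52.0 kcal/mol for the barrier in electronic energy at B3LYP-D3/TZVP in the gas phase (above the reactant as the data set optimised it on its own) came out 25.6 kcal/mol too low. On the bond that forms to the amidine carbon: the blind forecast of 1.98 Å for C5-N9 at the transition state came out 0.11 Å too short, which counts as a hit. On the bond that breaks: the forecast of 1.85 Å for N8-C5 came out 0.24 Å too short. On the position of the saddle point: the blind forecast that the transition state would be central does not hold: this is a late transition state.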